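The drawing to read is `C[C:9]1(C)[O:7][CH:3]=[C:4]1c1cccc(Cl)c1>>C[C:9](C)=[C:4](c1cccc(Cl)c1)[CH:3]=[O:7]`. As drawn, from left to right, this step is a four-electron ring opening of a 2H-oxete. Start with what sits on the atoms that react. The reactant is a four-membered ring of one oxygen and three carbons. C9 carries two methyl groups and no hydrogen, and it is joined to O7 and to C4. C4 carries a phenyl group with a chlorine meta to the point of attachment. C3 carries one hydrogen and is joined to O7, and a double bond links it to C4. O7-C9 breaks, and the ring opens. O7-C3 rises to a double bond, giving a carbonyl group. C4-C9 rises to a double bond. C3-C4 drops to a single bond. The product is an open-chain aldehyde with a carbon-carbon double bond next to its carbonyl group. One level serves throughout, B3LYP-D3(BJ)/def2-SVP, and the energies are electronic; a solvent model enters by single points alone, on the geometries optimised in the gas phase; each barrier stands above the reactant at its lowest located minimum. For this step a barrier of 22.2 kcal/mol in a conductor-like polarizable continuum model of acetonitrile stands beside one of 22.3 kcal/mol in the SMD (solvation model based on density) continuum model of acetonitrile; that makes a shift of +0.1 kcal/mol. Across the 318 steps counted in this class, the shift of the barrier has +0.3 kcal/mol as its median and +0.1 kcal/mol to +0.5 kcal/mol as the span of eight in ten; this step belongs to those counted and lies at the lower edge of that span. Where a further step of this class comes in, the class's rule gives that step's barrier in the SMD model of acetonitrile as the one in the conductor-like model of acetonitrile plus 0.3 kcal/mol, plus or minus 0.2 kcal/mol, the span's greatest distance from the median; that margin is on the change of model alone; the margin of this class is larger than half of its median shift (0.2 kcal/mol against 0.3 kcal/mol): in eight of ten counted steps the barrier shifts the same way, by +0.1 kcal/mol at one end and +0.5 kcal/mol at the other. Worked through for this step, 22.2 kcal/mol plus 0.3 kcal/mol equals 22.5 kcal/mol, and the calculation in the SMD model of acetonitrile has 22.3 kcal/mol; the gap, 0.2 kcal/mol, lies inside the margin; the barrier in the conductor-like model of acetonitrile, left as it is, lies 0.1 kcal/mol from the value computed in the SMD model of acetonitrile: nearer than the rule's estimate.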